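In `C[BH-:3](C)[O+:1]=[CH:9]Cc1ccc(C(F)(F)F)cc1>>C[B:3](C)[O:1][CH2:9]Cc1ccc(C(F)(F)F)cc1` H3-C9 forms and B3-H3 breaks. The step drawn here, read from left to right, is a hydride shift from boron to carbon in the Lewis adduct of a borane and a carbonyl compound.

The reactant `C[BH-:3](C)[O+:1]=[CH:9]Cc1ccc(C(F)(F)F)cc1` is one molecule, and it carries two formal charges: minus on B3, plus on O1. B3 is four-coordinate, and its four substituents are two methyl groups, the hydrogen H3 and O1. O1 has two neighbours: B3 through a single bond and C9 through a double bond. C9 is the carbonyl carbon of an aldehyde, and beyond O1 it bears one hydrogen of its own and a methylene group. That methylene group joins C9 to a six-membered benzene ring, and the ring carries a trifluoromethyl group at the position para to the methylene group. Along the drawn bonds, the path from the hydrogen to the carbon that receives it runs H3, B3, O1, C9. The two methyl groups, the methylene group, the benzene ring and the trifluoromethyl group are drawn alike on both sides of the arrow.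

In the product `C[B:3](C)[O:1][CH2:9]Cc1ccc(C(F)(F)F)cc1` the new bond is H3-C9, and C9 now bears two hydrogens, the former H3 among them, along with O1 and the methylene group. B3-H3 is lost, and B3 bears the two methyl groups and O1, three substituents in all. C9-O1 drops to a single bond, and the product is drawn with formal charges on neither B3 nor O1. B3-O1 is drawn as a single bond on both sides of the arrow.

Both barriers count from the reactant at its lowest located minimum, at B3LYP-D3(BJ)/def2-SVP in the gas phase, with geometries and harmonic frequencies of that level; in this class one molecule passes through the saddle point. Vibrations keep half a quantum each even at absolute zero: the zero-point energy; its change on the way to the saddle point goes into the barrier. In electronic energy 10.7 kcal/mol, with zero-point energy 9.9 kcal/mol: this reaction's correction comes to -0.8 kcal/mol. In the 177 reactions counted for this class the median correction is -0.9 kcal/mol, four in five from -1.2 kcal/mol to -0.7 kcal/mol. What to try on a further reaction of the class: take off 0.9 kcal/mol, allow a margin of 0.3 kcal/mol; at least four cases in five stayed inside that. Here: 9.8 kcal/mol with the median correction, 9.9 kcal/mol by the calculation: 0.1 kcal/mol apart, inside the margin.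

How often such an estimate holds was counted on some computed cases of the class; for further cases it may hold less often.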